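`C=[CH:2]C.N[N:7](N)[CH:1]=O`

On C2, the central alkene carbon of propene, sit H2, a methyl group and the double bond to a methylene end. On N7 of the partner sit two amino groups and the formyl carbon C1, and N7 bears no hydrogen. C1 carries a doubly bonded oxygen and one hydrogen of its own. Neither molecule holds a ring or a formal charge. The step as drawn is `C=[CH:2]C.N[N:7](N)[CH:1]=O>>C=[C:2](C)[N:7](N)N.O=[CH2:1]`.

A carbon-hydrogen bond forms, a carbon-nitrogen bond forms, a carbon-hydrogen bond breaks and a carbon-nitrogen bond breaks: this step and the other members of its class, steps that start from two molecules, taken from a public data set and computed anew, share this pattern of bonds. Of a structure only the changing bonds, and which of them have an atom in common, decide on membership; 9 non-hydrogen atoms is the largest member's size.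

Which bonds change, and between which named atoms? Two bonds break, one in each molecule: C2-H2 in propene and N7-C1 in the partner. Two bonds form, H2-C1 and C2-N7, and each of them joins an atom of one molecule to an atom of the other.

What do the four reacting atoms make at the saddle point? There C2, H2, C1 and N7 form a ring of four atoms.

What is new in the products? C2 now bears N7 where H2 stood, in `C=[C:2](C)[N:7](N)N`. C1 now bears the former H2 where N7 stood, and the formyl fragment has become formaldehyde, `C=O`.

On geometries from B3LYP-D3(BJ)/def2-SVP throughout: electronic energies in the gas phase, with barriers from the separated molecules.

From B3LYP/def2-SVP to B3LYP-D3(BJ)/def2-SVP this step's barrier goes from 83.6 kcal/mol to 76.0 kcal/mol: by -7.6 kcal/mol. In its class, 60 steps computed alike, the same change comes to -6.4 kcal/mol in the median and to between -8.8 kcal/mol and -4.9 kcal/mol in eight of ten: this step lies inside that span. Take the barrier at B3LYP/def2-SVP of a next step computed alike and add the median of its class; the barrier at B3LYP-D3(BJ)/def2-SVP should lie within 2.4 kcal/mol of that: the sum lay that near in eight of ten or more of the steps counted. This step's own two misses: 7.6 kcal/mol with nothing added, 1.2 kcal/mol with the median added (77.2 kcal/mol against 76.0 kcal/mol); the second is within the allowance. This step is itself among the 60 steps counted.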